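`C[C:2](=[O:7])[O:1][C@@H:4]1CCC[CH2:3]1`

Which of the bonds H3-O7, H3-C3 and C4-O1 has to be made, and which broken, in `C[C:2](=[O:7])[O:1][C@@H:4]1CCC[CH2:3]1>>C[C:2]([OH:7])=[O:1].C1C[CH:4]=[CH:3]C1`? As drawn, from left to right, this step is an ester pyrolysis (syn elimination of an acid from a carboxylic or carbonic ester).

What is the reactant? The single molecule on the left, `C[C:2](=[O:7])[O:1][C@@H:4]1CCC[CH2:3]1`, is cyclopentyl acetate. C2 is the carbonyl carbon of the ester group: it bears a methyl group, a double bond to O7 and a single bond to O1. O1 links C2 to C4, a carbon of a saturated ring of five carbons. C4 bears O1, one hydrogen and two ring neighbours, and C3 is one of these neighbours. C3 is a ring methylene carbon, and H3 is one of its two hydrogens. The remaining ring atoms are three methylene groups, and none of their bonds changes.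

Which bonds are made and broken? One bond forms and two break. H3-O7 forms, which places H3 on the carbonyl oxygen. H3-C3 breaks, and C4-O1 breaks. The two broken bonds lie on neighbouring ring carbons, H3-C3 at C3 and C4-O1 at C4.

What happens to the bonds that stay? C3-C4 rises to a double bond. O1-C2 rises to a double bond, and C2-O7 drops to a single bond.

Which atoms take part at the saddle point? H3, O7, C2, O1, C4 and C3 are the reacting atoms, and at the saddle point they form a ring of six atoms. The methyl group on C2 stands outside that ring.

What stands on the right? Two molecules stand there. The first, `C[C:2]([OH:7])=[O:1]`, is acetic acid, with O1 now the carbonyl oxygen on C2 and O7 now a hydroxyl oxygen bearing the former H3. The second, `C1C[CH:4]=[CH:3]C1`, is cyclopentene, whose new double bond joins C3 and C4, each of which now bears one hydrogen.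

B3LYP-D3(BJ)/def2-SVP for energies, geometries and harmonic frequencies alike, an ideal gas at 298.15 K and 1 atm; in this class one molecule passes through the saddle point, and barriers count from the reactant at its lowest located minimum. A Gibbs free energy of activation adds to the electronic barrier the changes in zero-point energy, thermal enthalpy and, times minus the temperature, entropy. In electronic energy 42.2 kcal/mol, in free energy 38.2 kcal/mol: this reaction's correction comes to -4.0 kcal/mol. Four in five of 208 counted reactions of the class show a correction from -5.8 kcal/mol to -3.8 kcal/mol, median -4.8 kcal/mol; here it lies inside that range. Among these reactions a correction of -4.8 kcal/mol brought the electronic barrier to the one in free energy, within a margin of 1.0 kcal/mol, in at least four cases in five. What the median correction gives here, 37.4 kcal/mol, misses the computed 38.2 kcal/mol by 0.8 kcal/mol: inside the margin.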